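`COc1ccc([N:1]2[CH2:4][C:7](C)(C)[C:6]2=O)cc1>>COc1ccc([N:1]=[C:6]=O)cc1.C[C:7](C)=[CH2:4]`

`C[C:7]1(C)[CH2:4][N:1](c2ccc([N+](=O)[O-])cc2)[C:6]1=O>>C[C:7](C)=[CH2:4].O=[N+]([O-])c1ccc([N:1]=[C:6]=O)cc1`

Each of the two reactions drawn here, read from left to right, is a [2+2] cycloreversion of a beta-lactam to an alkene and an isocyanate.

The 4-nitrophenyl member carries a nitro group on its benzene ring at the position where the 4-methoxyphenyl member carries a methoxy group; every other atom of the two reactants is the same. Each reactant contains a four-membered lactam ring. Around this ring the atoms run N1, C4, C7, C6 and back to N1. N1 bears the aryl group, C4 is a methylene carbon, C7 bears two methyl groups, and C6 is the carbonyl carbon. The aryl group is attached directly to N1, an atom that loses a bond in the reaction. The methoxy or nitro group stands further off, para to the benzene carbon bonded to N1. The reaction is the same in both members: two bonds of the ring break, C7-C6 and C4-N1. No bond forms between atoms that were unbonded in the reactant. The two remaining ring bonds change instead: C7-C4 rises to a double bond, and N1-C6 rises to a double bond. The ring thus opens into two separate molecules. One is the alkene, common to both members, in which C7 keeps its two methyl groups and C4 is a terminal methylene carbon. The other is the isocyanate, in which N1 keeps its aryl group and C6 keeps its oxygen: 4-methoxyphenyl isocyanate from the 4-methoxyphenyl member, 4-nitrophenyl isocyanate from the 4-nitrophenyl member.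

No structure is optimised anew in the solvent model: the geometries are the gas-phase ones; at 1.0 kcal/mol or less a gap counts as too close to call; the two barriers have the same kind of zero: the reactant at its lowest located minimum; all barriers here are electronic energies from one level, B3LYP-D3(BJ)/def2-SVP. In the gas phase the calculation gives 55.3 kcal/mol for the 4-methoxyphenyl member and 56.8 kcal/mol for the 4-nitrophenyl member; the 4-methoxyphenyl member's is the lower by 1.5 kcal/mol. For the 4-methoxyphenyl member the barrier in a conductor-like polarizable continuum model of acetonitrile is 54.6 kcal/mol, for the 4-nitrophenyl member it is 56.9 kcal/mol: the two lie 2.3 kcal/mol apart, and the 4-methoxyphenyl member has the lower barrier. The barriers move by -0.7 kcal/mol for the 4-methoxyphenyl member and by +0.1 kcal/mol for the 4-nitrophenyl member between the gas phase and the conductor-like model of acetonitrile; the gap between the two, counted as the 4-nitrophenyl member's barrier less the 4-methoxyphenyl member's, changes from +1.5 kcal/mol to +2.3 kcal/mol, by 0.8 kcal/mol. With 41 pairs of 32 reactions of this class counted, by size, the median move is 0.7 kcal/mol for a barrier and 0.9 kcal/mol for a gap, and eight gaps of ten move by 1.3 kcal/mol or less; the order that is called in the gas phase, in 12 pairs, stands in the conductor-like model of acetonitrile in 12, is turned round in none and is too close to call in none; this pair is one of those counted. Should a further pair of this class come up, the gap in the conductor-like model of acetonitrile is estimated as the gap in the gas phase, plus or minus 1.3 kcal/mol in eight cases of ten; the barriers themselves move no further in this class: 0.7 kcal/mol in the median against 0.9 kcal/mol; how true the continuum model is lies outside these numbers. Here the gap moves by 0.8 kcal/mol, which is within the allowance of 1.3 kcal/mol; and the order stands: the lower barrier is the 4-methoxyphenyl member's in the gas phase and in the conductor-like model of acetonitrile.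

How often such an estimate holds was counted on some computed cases of the class; for further cases it may hold less often.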